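The forecaster's first thought on seeing `C1CCC([NH2+:1][BH3-:7])C1.FC[CH:2]=[O:9]>>C1CCC([NH:1][BH2:7])C1.FC[CH2:2][OH:9]` was that the hydride on boron, H7, would move to the carbonyl carbon C2, while the proton on nitrogen, H1, would move to the carbonyl oxygen O9. The step drawn here, read from left to right, is a transfer of two hydrogens from an amine borane to a carbonyl group. Partner A is `[BH3-:7][NH2+:1]C1CCCC1`, which bears N1, H7, B7 and H1, and partner B is `[O:9]=[CH:2]CF`, which bears C2 and O9.

What can be read from the drawing alone? N1 bears a carbon ring of five atoms, H1 and the boron atom B7, and B7 bears H7. The carbonyl carbon C2 carries one hydrogen and the fluoromethyl group. The bonds that form are H1-O9 and H7-C2, and the bonds that break are H1-N1 and B7-H7. C2-O9 is drawn double on the left and single on the right, so it drops to a single bond.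

How high should the barrier be? The forecaster reasoned that the cyclopentyl group on N1 would make the hydrogen on boron more hydridic. It argued that the fluoromethyl group would make C2 a better hydride acceptor and O9 a slightly poorer proton acceptor. The forecaster thought the arrival of hydride on carbon the more demanding motion, so the net effect of that group should be a small lowering of the barrier. The forecaster judged aldehydes to be good substrates for this kind of step.

And the geometry of the transition state? The forecaster reasoned that the move of H7 to C2 should be the more advanced half. It argued that the B7-H7 bond was weak and polarized toward hydrogen, and that the new H7-C2 bond was strong. The forecaster assumed that the proton transfer should trail a little, because the H1-N1 bond was stronger and O9 would become strongly basic only once hydride had arrived. It concluded that both forming bonds would stand roughly midway between their reactant and product values. The forecaster therefore expected a transition state central in character.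

What has to be established before any of this can be tested? There must be a saddle point that links the two sides. The optimised saddle point has a single imaginary frequency of 590i cm-1, and along the path the bonds change in one stage.

How high is the climb to it? Here the level is ωB97M-V/def2-TZVP//B3LYP-D3(BJ)/def2-SVP in the gas phase, energies are told in electronic energy and a barrier is measured from the separated molecules, save where something else is named. The calculation gives a barrier of 2.6 kcal/mol above the separated molecules, in electronic energy at ωB97M-V/def2-TZVP//B3LYP-D3(BJ)/def2-SVP in the gas phase. The blind forecast of 22.0 kcal/mol for the barrier in electronic energy above the separated molecules at ωB97M-V/def2-TZVP//B3LYP-D3(BJ)/def2-SVP in the gas phase turned out 19.4 kcal/mol too high.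

What lies at the far end of the path? The two sides are related by a reaction energy that comes to -26.1 kcal/mol between the separate, relaxed molecules of the two sides, in electronic energy at ωB97M-V/def2-TZVP//B3LYP-D3(BJ)/def2-SVP in the gas phase.

Next come the forming bonds, one at a time, beginning on the carbon side. The saddle point has H7-C2 measuring 1.40 Å at the transition state. The forecast of 1.40 Å for H7-C2 turned out exactly right, which counts as a hit. On the oxygen side the same structure has H1-O9 measuring 1.41 Å. The forecast of 1.45 Å for H1-O9 turned out 0.04 Å too long, which counts as a hit.

What are those two lengths to be held against? The product end of the path supplies H7-C2 measuring 1.11 Å at the product end of the path and H1-O9 measuring 0.97 Å. For the bonds that break, the reference is B7-H7 measuring 1.23 Å at the reactant end of the path and H1-N1 measuring 1.03 Å. At the saddle point these two stand at B7-H7 measuring 1.37 Å at the transition state and H1-N1 measuring 1.12 Å.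

Two further scales are needed from here on, and they need defining: by bond order is meant the Wiberg bond order in the IAO basis, by charge the IAO charge, at B3LYP-D3(BJ)/def2-SVP.

Which way does electron density travel between the partners? The gap from the HOMO of partner A to the LUMO of partner B at B3LYP-D3(BJ)/def2-SVP, 5.9 eV, is smaller than the gap from the HOMO of partner B to the LUMO of partner A at B3LYP-D3(BJ)/def2-SVP, 7.8 eV. Partner A has given up 0.29 e of charge at the transition state, and partner B has taken up 0.29 e of charge at the transition state. Single atoms can be checked as well. The carbonyl oxygen shows -0.40 e on O9 at the reactant end of the path and -0.55 e on O9 at the transition state. Boron shows -0.36 e on B7 at the reactant end of the path and -0.18 e on B7 at the transition state.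

The last question is how far each bond has travelled on the way to its final state. H7-C2 stands at 44% of its change in bond order, and B7-H7 stands at 46% of its change in bond order. H1-O9 stands at 26% of its change in bond order, and H1-N1 stands at 26% of its change in bond order. On average the four forming and breaking bonds stand at 35% of their change in bond order. The blind forecast that the transition state would be central does not hold: the transition state is early.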